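`Cl[C:9]1=[CH:3][CH:8]=[CH:5]C1.O=C[C:1](F)=[CH2:4]`

Start with what a drawing can settle: which groups sit on the reacting atoms. The dienophile `[CH2:4]=[C:1](F)C=O` is the same in all four reactions. Its carbon C1 bears a fluorine and a formyl group, and its other alkene carbon, C4, is a bare methylene end. The diene is a cyclopentadiene, a ring of five carbon atoms, with C9 and C5 as its two termini. A methylene carbon links C5 back to C9 and closes the ring. C5 carries one hydrogen. C9 carries the group that varies, and it is C9 that meets C1, the dienophile carbon with the fluorine and the formyl group. The varied group therefore sits directly on a reacting atom, beside the forming bond.

Which bonds have to change? In every member two bonds form, C9-C1 and C5-C4, and the reacting atoms make a ring of six atoms at the transition state. C3-C8 rises to a double bond. C9-C3 drops to a single bond. C8-C5 drops to a single bond. C1-C4 drops to a single bond. Written out for the chloro member, the whole change is `Cl[C:9]1=[CH:3][CH:8]=[CH:5]C1.O=C[C:1](F)=[CH2:4]>>O=C[C@:1]1(F)[C@@:9]2(Cl)C[C@H:5]([CH:8]=[CH:3]2)[CH2:4]1`, and its product is `O=C[C@@]1(F)C[C@H]2C=C[C@]1(Cl)C2`, a bridged ring system with the chlorine on a bridgehead carbon.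

What differs, then, is the one substituent. The four dienes are `Cl[C:9]1=[CH:3][CH:8]=[CH:5]C1` for chloro, `CC[C:9]1=[CH:3][CH:8]=[CH:5]C1` for ethyl, `C[C:9]1=[CH:3][CH:8]=[CH:5]C1` for methyl and `CO[C:9]1=[CH:3][CH:8]=[CH:5]C1` for methoxy. Sorted by the atom bound to C9, they fall into three groups. The ethyl and methyl members attach through carbon, the methoxy member through oxygen and the chloro member through chlorine. The ethyl and methyl members differ by one carbon, which stands one bond out from the atom on C9.

What could anyone say about the barriers from these drawings alone? The forecaster reasoned that a dienophile this short of electrons would meet a lower barrier as the diene grew richer in electrons. The forecaster thought that the methoxy group would be the strongest donor of the four and slender where it joins the ring, and it expected that this member would have the lowest barrier. Methyl and ethyl should be weak donors with almost the same electronic effect. The forecaster judged that ethyl would donate marginally more but that its second carbon would brush against the fluorine and the formyl group on C1. In the forecaster's view that cost should slightly outweigh the electronic gain, so methyl should come just below ethyl. The forecaster argued that chlorine would withdraw density from the diene and offer only weak donation from its lone pairs. It reasoned that the chloro member would have the highest barrier of the four.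

A claim like that needs numbers, and numbers need a convention: energies are given in electronic energy at ωB97M-V/def2-TZVP//B3LYP-D3(BJ)/def2-SVP in the gas phase, unless something else is named, and a barrier is counted from the separated molecules. The blind forecast that the barriers would rise in the order the methoxy member, the methyl member, the ethyl member and the chloro member holds as far as the calculation tells them apart: in rising order of the barrier in electronic energy above the separated molecules at ωB97M-V/def2-TZVP//B3LYP-D3(BJ)/def2-SVP in the gas phase: the methoxy member, 11.1 kcal/mol, and the ethyl member, 11.5 kcal/mol, and the methyl member, 11.5 kcal/mol, about the same; the chloro member, 13.2 kcal/mol. Over the four members the calculation has a range of 2.1 kcal/mol between the lowest and the highest value of the barrier in electronic energy above the separated molecules at ωB97M-V/def2-TZVP//B3LYP-D3(BJ)/def2-SVP in the gas phase in the series.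

A sceptic now asks what else changes from member to member, one quantity at a time. Does the reaction energy go along with the barrier? Over the four reactions, in rising order of the reaction energy in electronic energy between the separate, relaxed molecules of the two sides at ωB97M-V/def2-TZVP//B3LYP-D3(BJ)/def2-SVP in the gas phase: the ethyl member, -31.9 kcal/mol, and the methyl member, -31.9 kcal/mol, and the chloro member, -31.8 kcal/mol, about the same; the methoxy member, -27.4 kcal/mol.

The next place to look is the transition state itself, and two terms need fixing before anything is said about it: by bond order is meant the Wiberg bond order in the IAO basis, by charge the IAO charge, at B3LYP-D3(BJ)/def2-SVP. On its position along the path, the transition state is early in all four members. What does the bond at the varied carbon look like there? Take a distance: in rising order of the length of C9-C1 at the transition state: the chloro member, 2.62 Å, and the ethyl member, 2.63 Å, and the methyl member, 2.65 Å, about the same; the methoxy member, 2.77 Å.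

A distance leaves open how far the bond order has moved. What does the bond order say? C9-C1 stands at 18% of its change in bond order at the transition state of the chloro member, and C9-C1 stands at 18% of its change in bond order at the transition state of the ethyl member. C9-C1 stands at 17% of its change in bond order at the transition state of the methyl member, and C9-C1 stands at 12% of its change in bond order at the transition state of the methoxy member.

And what of the other new bond, at the unsubstituted terminus? C5-C4 stands at 51% of its change in bond order at the transition state of the chloro member, and C5-C4 stands at 50% of its change in bond order at the transition state of the ethyl member. C5-C4 stands at 51% of its change in bond order at the transition state of the methyl member, and C5-C4 stands at 51% of its change in bond order at the transition state of the methoxy member. Within single members the two bonds compare directly: at the transition state of the chloro member, C5-C4 is further along than C9-C1, and at the transition state of the methoxy member, C5-C4 is further along than C9-C1. The remaining pair reads the same way: at the transition state of the methyl member, C9-C1 is less advanced than C5-C4, and at the transition state of the ethyl member, C5-C4 is further along than C9-C1.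

Charge remains, and it has to be asked about atom by atom. Begin with the carbon that carries the group: in rising order of the charge on C9 at the transition state: the chloro member, -0.01 e; the ethyl member, 0.05 e, and the methyl member, 0.05 e, about the same; the methoxy member, 0.23 e. What sits on the dienophile carbon that it meets? The optimised structures show 0.20 e on C1 at the transition state of the chloro member and 0.17 e on C1 at the transition state of the methoxy member. Beside these stand 0.19 e on C1 at the transition state of the ethyl member and 0.19 e on C1 at the transition state of the methyl member. The methylene end of the dienophile has -0.27 e on C4 at the transition state of the chloro member and -0.26 e on C4 at the transition state of the methoxy member. The ring terminus that bonds to it has -0.10 e on C5 at the transition state of the chloro member and -0.12 e on C5 at the transition state of the methoxy member.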